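Look first at what the forecaster could see, and what it could not. It had the structures, the bonds that change, the level and the medium, and it had no number of the calculation. You start from the same place, so here is the step as drawn, with labels on the reacting atoms: `[O:1]([C@@:7](Nc1nc(NCc2ccc(OC)cc2)c2c(n1)n(C(C)C)cn2)([CH3:9])CO)[C:5](=[O:8])C>>CC(C)n1c2nc(nc(NCc3ccc(cc3)OC)c2nc1)N[C:7](CO)=[CH2:9].[O:1]=[C:5](C)[OH:8]`. In kind, the step is a loss of acetic acid from an acetate.

What does the drawing show you? C7 carries four groups: the amino nitrogen on the purine, a hydroxymethyl group, the methyl carbon C9 and the acetate oxygen O1. What must change? O8-H9 forms, while C7-O1 and C9-H9 break. C7-C9 becomes a double bond in the alkene product. In the acid, O1-C5 becomes double and C5-O8 turns into a single bond.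

How would you reason from there? The forecaster reasoned that C7 would turn cationic as the acetate left. It reasoned that the nitrogen lone pair should push into C7 and form an iminium-like centre. It thought the purine ring should weaken this help somewhat. The forecaster concluded that the cleavage should outrun proton transfer.

How high, then? The forecaster argued that nitrogen assistance should lower the barrier of a plain acetate. It expected charge separation in the gas phase to cost energy all the same.

And the geometry? The forecaster pictured a very stretched C7-O1 bond with tight ion-pair character. It expected C9-H9 to be only moderately elongated. It reasoned that the acidified methyl hydrogen would pass to the strongly basic acetate oxygen behind the cleavage.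

Now the calculation. The measure is gas-phase electronic energy, from the path's first minimum. Energies and coordinates were computed with OrbMol v2, which is a neural network potential. The potential mimics ωB97M-V with def2-TZVPD. Each electronic energy includes a correction from a small network taught on related steps at the potential's target DFT level.

So how high is the climb? The calculation yields a barrier of 20.9 kcal/mol. The blind forecast of 30.0 kcal/mol for the barrier ended up 9.1 kcal/mol too high. Next comes a reaction energy of 2.8 kcal/mol from start to end of the path, the products staying together as one complex. A single initial conformer underlies the barrier.

Now take the carbon-oxygen bond that the acetate gives up. The optimised structures have C7-O1 measuring 1.47 Å at the reactant end and C7-O1 at 2.76 Å at the saddle point. The guess of 2.30 Å for C7-O1 was 0.46 Å too short.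

What do the electrons say? The bond orders are Wiberg's, computed with GFN2-xTB. For the same bond you read a C7-O1 bond order of 0.01 at the transition state. Around C5, the acetate group shows an O1-C5 bond order of 1.55 and a C5-O8 bond order of 1.40. The carbon-carbon bond of the alkene comes with a C7-C9 bond order of 1.30.

Where is H9? On its oxygen side you find O8-H9 at 1.46 Å at the saddle point and an O8-H9 bond order of 0.26. The acid has O8-H9 at 0.99 Å at the path's product end.

And on the side of C9, the carbon that gives up H9? Here the calculation gives a C9-H9 bond order of 0.57 at the transition state. The two optimised structures carry C9-H9 at 1.08 Å in the path's first minimum and C9-H9 at 1.24 Å at the transition state. The guess of 1.25 Å for C9-H9 came out 0.01 Å too long. The electronic energies hold no zero-point energy, and a hydrogen moves in this step. Not drawn is a hydrogen bond at the saddle point and at the end, from a hydroxyl hydrogen to O1.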